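`COC(OC)[C@H:7]1[O:2][O:3][O:1][CH2:5]1`

A dimethoxymethyl group sits on C7 beside one hydrogen, and C5, the neighbouring ring carbon, carries two hydrogens, in the reaction drawn as `COC(OC)[C@H:7]1[O:2][O:3][O:1][CH2:5]1>>[O+:1]([O-:3])=[CH2:5].COC(OC)[CH:7]=[O:2]`. The step drawn here, read from left to right, is a cycloreversion of a primary ozonide to a carbonyl oxide and a carbonyl compound. The reactant is a five-membered ring built from three oxygen atoms in a row and two carbon atoms. C7 and C5 are its two ring carbons, bonded to each other, with O2 attached to C7, O1 attached to C5, and O3 between O2 and O1. C7 is a stereocentre in the reactant as drawn, its substituents being O2, C5, the hydrogen and the dimethoxymethyl group, whose carbon holds two methoxy groups. C5-C7 breaks and O3-O2 breaks, and the ring opens into two separate molecules. C5-O1 rises to a double bond in the carbonyl oxide `[CH2:5]=[O+:1][O-:3]`, a three-atom chain of C5, O1 and O3 in which O1 bears a formal positive charge and O3 a formal negative charge. O2-C7 rises to a double bond in `COC([CH:7]=[O:2])OC`, an aldehyde with C7 as its carbonyl carbon and O2 as its carbonyl oxygen. A reaction energy is the difference between the separate, relaxed molecules of the two sides; both levels are run on one set of geometries, from B3LYP-D3(BJ)/def2-SVP; all energies are electronic energies in the gas phase. For this step the calculation gives a reaction energy of 5.8 kcal/mol at B3LYP/def2-SVP and of 10.3 kcal/mol at B3LYP-D3(BJ)/def2-SVP, a shift of +4.5 kcal/mol. Among the 31 steps counted for this class, shifts run from +3.4 kcal/mol to +5.3 kcal/mol in eight cases of ten, with a median of +4.4 kcal/mol; this step, one of those counted, lies inside that span. On a further step of the class, the estimate of the reaction energy at B3LYP-D3(BJ)/def2-SVP is the value at B3LYP/def2-SVP plus 4.4 kcal/mol, give or take 1.0 kcal/mol (how far that span reaches from its median); what the margin covers is the shift's spread among the counted steps, not the error of either level. For this step the rule yields 5.8 kcal/mol plus 4.4 kcal/mol, that is 10.2 kcal/mol; at B3LYP-D3(BJ)/def2-SVP the calculation gives 10.3 kcal/mol; the difference, 0.1 kcal/mol, is inside the margin.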